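`C1C[N+:6]([O-:9])=[CH:4]C1.CO[C:5](C)=[CH2:7]>>CO[C@@:5]1(C)[O:9][N:6]2CCC[C@@H:4]2[CH2:7]1`

`C1C[N+:6]([O-:9])=[CH:4]C1.C[C:5](C(F)(F)F)=[CH2:7]>>C[C@@:5]1(C(F)(F)F)[O:9][N:6]2CCC[C@H:4]2[CH2:7]1`

The two reactions shown share their class: either one, taken from left to right as drawn, is a 1,3-dipolar cycloaddition of a nitrone to an alkene.

The one change between the two structures is the group on C5: the methoxy member has a methoxy group there, the trifluoromethyl member a trifluoromethyl group. On the left-hand side of each reaction stand two molecules. One is the same nitrone in both: a ring of five atoms in which N6 bears O9 and is double-bonded to C4, with a formal plus charge on N6 and a formal minus charge on O9. The other is an alkene with a C5-C7 double bond; C7 is a methylene end, and C5 carries a methyl group and the varied group. On the right-hand side stands one molecule, with two rings of five atoms that share the C4-N6 bond. Two bonds form, in both members: C4-C7 and O9-C5. The new ring runs through O9, N6, C4, C7 and C5. C4-N6 and C7-C5 each drop to a single bond, and the formal charges are gone. The varied group stands directly on C5, an atom whose bonds change: on an alkene carbon at the left, on a ring carbon bonded to O9 and C7 at the right.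

The reaction energies compared are electronic ones, for the gas phase; right-hand side less left-hand side, taken between the separate, relaxed molecules of the two sides: that is either member's reaction energy; two reaction energies within 1.0 kcal/mol of each other are too close to call; otherwise the more negative one is named as the lower; the structures of reactants and products were optimised once, at B3LYP-D3(BJ)/def2-SVP, and both levels use them.

The reaction energies at B3LYP/def2-SVP are -23.9 kcal/mol (the methoxy member) and -22.8 kcal/mol (the trifluoromethyl member): the methoxy member is lower in reaction energy by 1.1 kcal/mol.

The methoxy member's reaction energy at B3LYP-D3(BJ)/def2-SVP amounts to -31.2 kcal/mol, the trifluoromethyl member's to -30.4 kcal/mol; neither is named as the lower, since 0.8 kcal/mol is too close to call.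

On paper, the trifluoromethyl member's reaction forwards and the methoxy member's backwards add up to an exchange, whose energy is the trifluoromethyl member's reaction energy less the methoxy member's.

The shifts from B3LYP/def2-SVP to B3LYP-D3(BJ)/def2-SVP are -7.3 kcal/mol (the methoxy member) and -7.6 kcal/mol (the trifluoromethyl member): the difference goes from +1.1 kcal/mol to +0.8 kcal/mol, a change of 0.3 kcal/mol.

In this class, where 542 pairs of 654 reactions are counted, the median shift of a reaction energy is 7.2 kcal/mol in size, the median change of a difference 0.6 kcal/mol; eight in ten differences change by 1.2 kcal/mol or less; for the 382 pairs that can be ranked at B3LYP/def2-SVP, the ranking at B3LYP-D3(BJ)/def2-SVP is the same in 344, reversed in 2 and too close to call in 36; the pairs counted for the class include this pair.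

Looking ahead to the next pair of this class, take the difference as it stands at B3LYP/def2-SVP and use that value at B3LYP-D3(BJ)/def2-SVP: eight pairs out of ten stay within 1.2 kcal/mol; the ranking is kept in 344 of 382 ranked pairs; one reaction energy alone shifts by 7.2 kcal/mol in the median, at least double the 0.6 kcal/mol of a difference; whether either level is right in itself, these counts do not say.

In this pair the difference changes by 0.3 kcal/mol, within the rule's 1.2 kcal/mol; the methoxy member lies lower at B3LYP/def2-SVP, while at B3LYP-D3(BJ)/def2-SVP no lower member can be named.

How often such an estimate holds was counted on some computed cases of the class; for further cases it may hold less often.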